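`CS(=O)(=O)[C:2]([CH:9]=[CH2:6])=[CH2:3].O=C/[CH:7]=[CH:1]/Cl`

Six atoms carry every change in this step, and at the saddle point they stand as a ring of six: C6, C9, C2 and C3 from `CS(=O)(=O)[C:2]([CH:9]=[CH2:6])=[CH2:3]`, C1 and C7 from `O=C/[CH:7]=[CH:1]/Cl`. What has to happen among them can be read from the drawn structures. C6-C1 forms and C3-C7 forms. C6-C9, C2-C3 and C1-C7 each drop to a single bond, and C9-C2 rises to a double bond. The methylsulfonyl group stands on C2, the chlorine on C1, the aldehyde group on C7. The product is `CS(=O)(=O)[C:2]1=[CH:9][CH2:6][C@@H:1](Cl)[C@H:7](C=O)[CH2:3]1`. The diene part is s-cis at the saddle point, and the approach is exo.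

The saddle point and the minima on both sides were optimised at B3LYP-D3(BJ)/def2-SVP in the gas phase; every other level named below is a single point on those structures. Before any energy is quoted, a sceptic asks what the number means and from where it is counted. The convention is this: unless something else is named, an energy here is an electronic energy at B3LYP-D3(BJ)/def2-SVP in the gas phase, and a barrier is counted from the separated molecules.

How high is the barrier at the level of the geometries, and what do the other levels make of the same structures? In answer, on the geometries optimised at B3LYP-D3(BJ)/def2-SVP, the saddle point's and those of the minima on both sides, the barrier in electronic energy above the separated molecules in the gas phase comes to 9.3 kcal/mol at B3LYP-D3(BJ)/def2-SVP, 20.5 kcal/mol at B3LYP/def2-SVP and 9.2 kcal/mol at B3LYP-D3(BJ)/6-31G(d).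

What about the energy of the whole step? At the level of the optimisation the calculation finds a -50.1 kcal/mol reaction energy in electronic energy between the separate, relaxed molecules of the two sides at B3LYP-D3(BJ)/def2-SVP in the gas phase. Next comes a -41.1 kcal/mol reaction energy in electronic energy between the separate, relaxed molecules of the two sides at B3LYP/def2-SVP//B3LYP-D3(BJ)/def2-SVP in the gas phase. The third value is a -49.8 kcal/mol reaction energy in electronic energy between the separate, relaxed molecules of the two sides at B3LYP-D3(BJ)/6-31G(d)//B3LYP-D3(BJ)/def2-SVP in the gas phase.

Two of these levels differ by one term alone, so what does that term do to the barrier? Here, at B3LYP-D3(BJ)/def2-SVP, in electronic energy, the D3(BJ) dispersion term lowers the barrier, counted from the separated molecules, by 11.2 kcal/mol.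

And what does the exchange of the basis set do to the barrier? For this saddle point, going from B3LYP-D3(BJ)/def2-SVP to B3LYP-D3(BJ)/6-31G(d)//B3LYP-D3(BJ)/def2-SVP, in electronic energy in the gas phase, moves the barrier, counted from the separated molecules, by 0.1 kcal/mol, which counts as about the same.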